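`C[C@@H:1]1[C:9](=O)[CH:4]=[C:8]1c1c(F)c(F)c(F)c(F)c1F>>C/[CH:1]=[C:8](/c1c(F)c(F)c(F)c(F)c1F)[CH:4]=[C:9]=O`

`C[Si](C)(C)O[C:8]1=[CH:4][C:9](=O)[C@@H:1]1C>>C[Si](C)(C)O/[C:8](=[CH:1]/C)[CH:4]=[C:9]=O`

Read from left to right, both reactions drawn here are of one class: each is an electrocyclic ring opening of a cyclobutenone to a vinylketene.

The same cyclobutenone core stands in both reactions, in the pentafluorophenyl member and in the trimethylsiloxy member alike. Its ring holds four carbon atoms. Going round the ring, C1 is the saturated carbon and carries a hydrogen and a methyl group, C9 is the carbonyl carbon, C4 is a vinylic carbon with one hydrogen, and C8 is the second vinylic carbon, joined back to C1. The ring double bond is C4-C8.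

The bond that breaks is C9-C1, and the ring opens there. No bond forms between atoms that were apart in the reactant. Along the remaining chain, C9-C4 rises to a double bond, C8-C1 rises to a double bond, and C4-C8 drops to a single bond.

The one group that is changed stands on C8. In the pentafluorophenyl member it is a benzene ring carrying five fluorine atoms, attached to C8 through a ring carbon. In the trimethylsiloxy member it is an oxygen attached to C8, with a silicon on that oxygen carrying three methyl groups. C8 is no end of the breaking bond C9-C1, but it is joined to C1, so the group stands next to that bond, on a carbon with two bonds that change order. Each product is an open-chain vinylketene, with the methyl group on C1, the changed group on C8, and C9 doubly bonded to C4 and to its oxygen.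

At 1.0 kcal/mol or less a gap counts as too close to call; one set of geometries, from B3LYP-D3(BJ)/def2-SVP, serves both kinds of energy, and the harmonic frequencies come from there too; every barrier below is computed at B3LYP-D3(BJ)/def2-SVP in the gas phase; a barrier means, for both members, the height above the reactant at its lowest located minimum; a zero-point-corrected energy holds the electronic energy and the zero-point energy of the harmonic vibrations.

In electronic energy one finds a barrier of 30.7 kcal/mol for the pentafluorophenyl member and of 27.2 kcal/mol for the trimethylsiloxy member, a gap of 3.5 kcal/mol with the trimethylsiloxy member as the lower.

In the zero-point-corrected energy the barrier is 29.0 kcal/mol for the pentafluorophenyl member and 25.5 kcal/mol for the trimethylsiloxy member: the two lie 3.5 kcal/mol apart, and the trimethylsiloxy member has the lower barrier.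

Going from electronic energy to the zero-point-corrected energy, the barrier of the pentafluorophenyl member moves by -1.7 kcal/mol, that of the trimethylsiloxy member by -1.7 kcal/mol: taken as the trimethylsiloxy member's barrier less the pentafluorophenyl member's, the gap is -3.5 kcal/mol before the change and after, the same to the tenth.

With 350 pairs of 307 reactions of this class counted, a barrier's move has a median size of 1.7 kcal/mol, a gap's move one of 0.1 kcal/mol, and eight of ten gaps move by no more than 0.2 kcal/mol; 237 of the pairs have a gap that is called in electronic energy: in the zero-point-corrected energy the order is kept in 230 of these, turned round in none and too close to call in 7; this pair is among those counted.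

Where a further pair of the class comes in, take the gap in electronic energy as the estimate of the gap in the zero-point-corrected energy, usually to within 0.2 kcal/mol; against a gap's 0.1 kcal/mol, a barrier's own median move is 1.7 kcal/mol: twice as much or more; these numbers leave aside how near the harmonic treatment comes to the truth.

Here the gap moves by 0.0 kcal/mol, which is within the allowance of 0.2 kcal/mol; the order of the two holds, with the trimethylsiloxy member the lower in electronic energy as in the zero-point-corrected energy.

How often such an estimate holds was counted on some computed cases of the class; for further cases it may hold less often.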